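How high is the barrier of the step `Br[C:8]1=[CH:6][CH:4]=[CH:2][C@@H:9]1[SiH3:1]>>Br[C:8]1=[CH:9][C@@H:2]([SiH3:1])[CH:4]=[CH:6]1`, and what does its transition state look like?

Begin with what the forecaster could see, and what not. The forecaster had the two structures and the list of changing bonds in front of it, and it had no number of the calculation. So let us read those structures the way it could, with no computer at hand. The ring has five carbon atoms. In the reactant C9 is the saturated ring carbon, and it carries the silyl group and one hydrogen. Its ring neighbours are C8, which bears the bromine, and C2. The double bonds of the reactant are C6-C8 and C2-C4. In the product the silyl group stands on C2, and the double bonds are C9-C8 and C4-C6. Read as changes, Si1-C9 breaks and Si1-C2 forms. C9-C8 and C4-C6 rise to double bonds, while C2-C4 and C6-C8 drop to single bonds. The bromine stays on C8 throughout.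

As drawn, from left to right, this step is a [1,5]-sigmatropic shift of a silyl group around a cyclopentadiene ring.

Now follow the forecaster's thinking. The forecaster reasoned that the silyl group would only have to lean from one end of the ring's pentadienyl system to the other. It thought that the long bonds of silicon would let the group bridge both ring carbons at once. It pictured the transition state as a silyl cation hovering over a cyclopentadienyl anion. The forecaster expected the bromine to stabilize that anionic ring slightly, and it concluded that this should ease the barrier a little. The forecaster guessed a figure for the barrier on these lines. Silicon should stand roughly equidistant from C2 and C9, with both distances stretched beyond a normal silicon-carbon single bond. The forecaster expected Si1-C9 to be marginally shorter than Si1-C2, since it reasoned that the reactant side would be very slightly favoured with the bromine next to the saturated centre, but this inference runs Hammond's postulate backwards: a more stable reactant points to a more product-like transition state. The forecaster also reasoned that reactant and product would be nearly isoenergetic, and it concluded that the transition state should sit centrally.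

Now we can turn to the calculation. It locates a saddle point between the two minima, with a single imaginary frequency of 368i cm-1. Si1-C2 makes up 51% of the stretching of the two forming and breaking bonds in the imaginary mode, and Si1-C9 makes up 49% of the stretching of the two forming and breaking bonds in the imaginary mode.

Take the bond that breaks. The reactant has Si1-C9 at 1.92 Å at the reactant end of the path. The saddle point has Si1-C9 at 2.15 Å at the transition state; the forecast of 2.22 Å for Si1-C9 was 0.07 Å too long, which counts as a hit.

Then take the bond that forms. The product has Si1-C2 at 1.92 Å at the product end of the path. Its counterpart at the saddle point is Si1-C2 at 2.16 Å at the transition state. The forecast of 2.26 Å for Si1-C2 was 0.10 Å too long, which counts as a hit.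

Distances alone leave one question open, so we need a second measure. By bond order is meant the Wiberg bond order in the IAO basis, by charge the IAO charge, at B3LYP-D3(BJ)/def2-SVP. The saddle point has Si1-C2 with a bond order of 0.43 at the transition state and Si1-C9 with a bond order of 0.42. In the ring it has C9-C8 with a bond order of 1.32 and C4-C6 with a bond order of 1.44. The other two ring bonds appear as C2-C4 with a bond order of 1.34 and C6-C8 with a bond order of 1.42.

How far have the bonds come at this point? Si1-C2 stands at 51% of its change in bond order, and Si1-C9 stands at 50% of its change in bond order. On average the two forming and breaking bonds stand at 50% of their change in bond order. As for its place on the path, the blind forecast that the transition state would be central holds: this is a central transition state. Along the path the bonds change in one stage.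

That leaves the height of the climb, the first thing you asked about. For the energies, barriers are counted from the reactant at its lowest located minimum; unless something else is named they are given in free energy (harmonic, 1 atm), in the gas phase, at ωB97M-V/def2-TZVP//B3LYP-D3(BJ)/def2-SVP. The step as a whole has a reaction energy in free energy (harmonic, 1 atm) between the separate, relaxed molecules of the two sides at ωB97M-V/def2-TZVP//B3LYP-D3(BJ)/def2-SVP in the gas phase that comes to -0.1 kcal/mol. Going from the gas phase to the SMD (solvation model based on density) continuum model of acetonitrile at B3LYP-D3(BJ)/def2-SVP, in electronic energy, moves the barrier, counted from the reactant at its lowest located minimum, by 0.7 kcal/mol, which counts as about the same. With the saddle point and the minima on both sides kept as optimised at B3LYP-D3(BJ)/def2-SVP, the barrier in free energy (harmonic, 1 atm) above the reactant at its lowest located minimum in the gas phase comes to 15.3 kcal/mol at B3LYP-D3(BJ)/def2-SVP, 14.8 kcal/mol at B3LYP/6-31G(d), 12.7 kcal/mol at M06-2X/def2-TZVP, 12.8 kcal/mol at PBE0-D3(BJ)/def2-SVP and 13.6 kcal/mol at ωB97M-V/def2-TZVP. The blind forecast of 14.5 kcal/mol for the barrier in free energy (harmonic, 1 atm) above the reactant at its lowest located minimum at ωB97M-V/def2-TZVP//B3LYP-D3(BJ)/def2-SVP in the gas phase was 0.9 kcal/mol too high, which counts as a hit.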